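`FC(F)[C+]([CH:2]=[CH2:5])[CH:9]=[CH2:6]>>FC(F)C1=[CH:9][CH2:6][CH2:5][CH+:2]1`

`c1cc([C+]([CH:2]=[CH2:5])[CH:9]=[CH2:6])co1>>c1cc(C2=[CH:9][CH2:6][CH2:5][CH+:2]2)co1`

The two reactions drawn here belong to one class: read from left to right, each is a 4 pi electrocyclic ring closure of a pentadienyl cation.

The difluoromethyl member and the 3-furyl member differ in a single group, the one on the central carbon of the five-carbon chain. In the difluoromethyl member that group is a carbon bearing two fluorines and one hydrogen. In the 3-furyl member it is a five-membered furan ring with one oxygen, joined through a ring carbon that is not bonded to the oxygen. The rest of the two reactants is identical. Each is an open cation with the formal positive charge on the central carbon, which carries the group and two vinyl arms, one made of C2 and C5, the other of C9 and C6. C5 and C6 are the methylene ends. C5-C6 forms, so a ring closes. C5-C2 drops to a single bond, and C9-C6 drops to a single bond. The group sits on neither C5 nor C6: its carbon is bonded directly to C2 and C9 and stands two bonds from each end of the new bond. Each product is a five-membered ring of the central carbon, C9, C6, C5 and C2, drawn with a double bond from the central carbon to C9 and the formal positive charge on C2. The group stays on the central carbon.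

The barriers are given in electronic energy, in the gas phase; the energies at both levels rest on the geometries optimised at B3LYP-D3(BJ)/def2-SVP; either member's barrier starts from the reactant at its lowest located minimum; a gap is called only where it is larger than 1.0 kcal/mol.

The barriers at B3LYP-D3(BJ)/def2-SVP are 6.1 kcal/mol for the difluoromethyl member and 16.1 kcal/mol for the 3-furyl member: the difluoromethyl member has the lower barrier, by 10.0 kcal/mol.

The difluoromethyl member's barrier stands at 2.5 kcal/mol and the 3-furyl member's at 14.3 kcal/mol at ωB97M-V/def2-TZVP; the gap is 11.8 kcal/mol, and the lower barrier is the difluoromethyl member's.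

The difluoromethyl member's barrier moves by -3.6 kcal/mol from B3LYP-D3(BJ)/def2-SVP to ωB97M-V/def2-TZVP, the 3-furyl member's by -1.8 kcal/mol; taken as the 3-furyl member's barrier less the difluoromethyl member's, the gap is +10.0 kcal/mol at B3LYP-D3(BJ)/def2-SVP and +11.8 kcal/mol at ωB97M-V/def2-TZVP, a move of 1.8 kcal/mol.

Over 44 counted pairs, made of 31 reactions of this class, 1.8 kcal/mol is the median size of a barrier's move and 1.3 kcal/mol that of a gap's; eight of ten gaps move by 1.9 kcal/mol or less; the order that is called at B3LYP-D3(BJ)/def2-SVP, in 39 pairs, stands at ωB97M-V/def2-TZVP in 34, is turned round in none and is too close to call in 5; this pair is among those counted.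

For a further pair of this class, the gap at B3LYP-D3(BJ)/def2-SVP carries over to ωB97M-V/def2-TZVP as it is, within 1.9 kcal/mol in eight cases of ten; the barriers themselves move somewhat further: 1.8 kcal/mol in the median against 1.3 kcal/mol, less than twice as far; what is counted is what the change of level does to a pair's gap, not the error of either level.

The gap of this pair moves by 1.8 kcal/mol, which lies within the 1.9 kcal/mol that covers eight cases of ten; and the order stands: the lower barrier is the difluoromethyl member's at B3LYP-D3(BJ)/def2-SVP and at ωB97M-V/def2-TZVP.

How often such an estimate holds was counted on some computed cases of the class; for further cases it may hold less often.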